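`CC(=O)/[CH:8]=[CH:1]/[CH:3]=[CH2:9].C1COC([CH:4]=[O:5])O1`

The ring in which the bonds change has six atoms, C8, C1, C3, C9, C4 and O5, and they come from the two molecules of this reaction: `CC(=O)/[CH:8]=[CH:1]/[CH:3]=[CH2:9].C1COC([CH:4]=[O:5])O1>>CC(=O)[C@H:8]1[CH:1]=[CH:3][CH2:9][C@H:4](C2OCCO2)[O:5]1`. As drawn, from left to right, this step is a hetero-Diels-Alder reaction of a diene with a heterodienophile. Four of those atoms belong to the chain of the ketone, with the acetyl group on C8 and a methylene end at C9. The other two are the carbon and the oxygen of the aldehyde group. C4 also carries a five-membered ring with two oxygen atoms.

Reading across the arrow, two bonds form: C9-C4 and C8-O5. C4-O5 drops to a single bond, C1-C8 drops to a single bond, C9-C3 drops to a single bond, and C3-C1 rises to a double bond. The calculated saddle point for this change is exo, with the acetyl carbonyl group s-cis to the reacting C1-C8 double bond.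

Anyone planning this reaction asks for one number. How high is the barrier? Does "the barrier" stay one number when the kind of energy changes? Where does the step end?

The level is ωB97M-V/def2-TZVP//B3LYP-D3(BJ)/def2-SVP in the gas phase, the energies are given in electronic energy and a barrier is counted from the separated molecules, unless something else is named. This is the starting number: the step has a 19.7 kcal/mol barrier at ωB97M-V/def2-TZVP//B3LYP-D3(BJ)/def2-SVP in the gas phase, in electronic energy, above the separated molecules.

Next on the way from the bare electronic energy comes the zero-point energy. With it included, the step has a 21.9 kcal/mol barrier at ωB97M-V/def2-TZVP//B3LYP-D3(BJ)/def2-SVP in the gas phase, in electronic energy with zero-point energy, above the separated molecules. Put as a shift, going from electronic energy to electronic energy with zero-point energy at B3LYP-D3(BJ)/def2-SVP in the gas phase raises the barrier, counted from the separated molecules, by 2.2 kcal/mol.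

The enthalpy of activation is the heat taken up in going from the separated molecules to the saddle point at constant pressure. The calculation finds a 20.8 kcal/mol barrier at ωB97M-V/def2-TZVP//B3LYP-D3(BJ)/def2-SVP in the gas phase, in enthalpy, above the separated molecules. Put as a shift, going from electronic energy to enthalpy at B3LYP-D3(BJ)/def2-SVP in the gas phase raises the barrier, counted from the separated molecules, by 1.1 kcal/mol.

Free energy comes next, and here two choices enter: the treatment of the low modes and the standard state. The plain harmonic treatment gives the step a 35.8 kcal/mol barrier at ωB97M-V/def2-TZVP//B3LYP-D3(BJ)/def2-SVP in the gas phase, in free energy (harmonic, 1 atm), above the separated molecules. As a shift, going from electronic energy to free energy (harmonic, 1 atm) at B3LYP-D3(BJ)/def2-SVP in the gas phase raises the barrier, counted from the separated molecules, by 16.1 kcal/mol. Treating the low modes separately brings us to a 36.5 kcal/mol barrier at ωB97M-V/def2-TZVP//B3LYP-D3(BJ)/def2-SVP in the gas phase, in free energy (low modes after Grimme, 1 atm), above the separated molecules. As a shift, going from electronic energy to free energy (low modes after Grimme, 1 atm) at B3LYP-D3(BJ)/def2-SVP in the gas phase raises the barrier, counted from the separated molecules, by 16.8 kcal/mol.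

The standard state is the remaining choice. The harmonic treatment then gives a 34.0 kcal/mol barrier at ωB97M-V/def2-TZVP//B3LYP-D3(BJ)/def2-SVP in the gas phase, in free energy (harmonic, 1 M), above the separated molecules. The low-mode treatment gives a 34.6 kcal/mol barrier at ωB97M-V/def2-TZVP//B3LYP-D3(BJ)/def2-SVP in the gas phase, in free energy (low modes after Grimme, 1 M), above the separated molecules.

That leaves the end of the path, at the ring of the product. The step has a -24.1 kcal/mol reaction energy at B3LYP-D3(BJ)/def2-SVP in the gas phase, in electronic energy, between the minima at the two ends of the path. The step also has a -27.0 kcal/mol reaction energy at ωB97M-V/def2-TZVP//B3LYP-D3(BJ)/def2-SVP in the gas phase, in electronic energy, between the minima at the two ends of the path.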